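`CC(=O)[CH:3]=[N+:8]=[N-:4].FC(F)[C:1]#[CH:6]>>CC(=O)[C@H:3]1[N:8]=[N:4][C:1](C(F)F)=[CH:6]1`

`CC(=O)[CH:3]=[N+:8]=[N-:4].c1coc([C:1]#[CH:6])n1>>CC(=O)[C@@H:3]1[N:8]=[N:4][C:1](c2ncco2)=[CH:6]1`

The pair shown is made of two reactions of a single class: from left to right as drawn, a 1,3-dipolar cycloaddition of a diazo compound to an alkyne each time.

The single change between the two reactions is the group on C1: a difluoromethyl group in the difluoromethyl member, an oxazol-2-yl group in the oxazol-2-yl member. On the left-hand side of each reaction stand two separate molecules. One is the diazo compound, common to both members: C3 carries a hydrogen and an acetyl group and is double-bonded to N8, which is double-bonded to the terminal N4, with a formal positive charge on N8 and a formal negative charge on N4. The other is a terminal alkyne, with C6 bearing a hydrogen and triple-bonded to C1. On the right-hand side stands one molecule without formal charges, a five-membered ring of C3, N8, N4, C1 and C6. Two new bonds appear there, C3-C6 and N4-C1. C3-N8 drops to a single bond and C6-C1 drops to a double bond. The changed group sits directly on C1, an atom whose bonds change: on the left-hand side at one end of the triple bond, on the right-hand side on a ring carbon bonded to N4 and C6. In the difluoromethyl member, C1 is attached to the carbon bearing the two fluorines; in the oxazol-2-yl member, to the oxazole ring carbon between its oxygen and its nitrogen.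

Reaction energies are ranked with their signs, the more negative being the lower, and not ranked at 1.0 kcal/mol or less apart; the four numbers rest on the structures optimised at B3LYP-D3(BJ)/def2-SVP; only the level changes; the reaction energies stay electronic and in the gas phase; both reaction energies are defined alike: the difference between the separate, relaxed molecules of the two sides, with the left-hand side subtracted.

The difluoromethyl member's reaction energy at B3LYP-D3(BJ)/def2-SVP amounts to -49.7 kcal/mol, the oxazol-2-yl member's to -48.4 kcal/mol; the difluoromethyl member's reaction energy is the lower of the two, by 1.3 kcal/mol.

At ωB97M-V/def2-TZVP, -52.1 kcal/mol is computed as the reaction energy of the difluoromethyl member, -51.4 kcal/mol as that of the oxazol-2-yl member, 0.7 kcal/mol from each other: no lower member is named.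

Subtracting the difluoromethyl member's reaction energy from the oxazol-2-yl member's gives the energy of a formal exchange: the oxazol-2-yl member's reaction forwards, the difluoromethyl member's backwards.

The difluoromethyl member's reaction energy shifts by -2.4 kcal/mol between B3LYP-D3(BJ)/def2-SVP and ωB97M-V/def2-TZVP; the oxazol-2-yl member's shifts by -3.0 kcal/mol; the difference between the two changes by 0.6 kcal/mol, from +1.3 kcal/mol to +0.7 kcal/mol.

The count for this class covers 329 pairs built from 315 reactions: 0.5 kcal/mol is the median size of a difference's change, 2.5 kcal/mol that of a reaction energy's shift; in eight pairs out of ten the change is 1.6 kcal/mol or less; a lower member can be named at B3LYP-D3(BJ)/def2-SVP in 261 pairs: at ωB97M-V/def2-TZVP the same member is lower in 236, the other in 6, and the call is too close in 19; that count includes this pair.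

On a further pair from this class, the difference at B3LYP-D3(BJ)/def2-SVP is kept as the estimate at ωB97M-V/def2-TZVP, with 1.6 kcal/mol either way covering eight cases out of ten; of the 261 ranked pairs the ranking survives in 236; one reaction energy alone shifts by 2.5 kcal/mol in the median, at least double the 0.5 kcal/mol of a difference; what is measured is the change of level, not the error of either level.

For this pair the rule is off by 0.6 kcal/mol, a miss within the 1.6 kcal/mol that covers eight pairs in ten; and a ranking is possible at B3LYP-D3(BJ)/def2-SVP (the difluoromethyl member lower) but not at ωB97M-V/def2-TZVP.

How often such an estimate holds was counted on some computed cases of the class; for further cases it may hold less often.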